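At the reactant end of the path, before any bond has started to change, the atoms still belong to two molecules. The step as drawn runs `C[C:6]#[N+:1][CH2-:3].C[C:5]#[C:2]C(F)F>>C[C:6]1=[N:1][CH2:3][C:5](C)=[C:2]1C(F)F`. As drawn, from left to right, this step is a 1,3-dipolar cycloaddition of a nitrile ylide to an alkyne. In the nitrile ylide `C[C:6]#[N+:1][CH2-:3]` the reacting atoms form a chain that runs from C6 through N1 to C3. C6 bears a methyl group and is joined to N1 by a triple bond. N1 carries the formal positive charge. C3 is a methylene end, with two hydrogens and no other substituent; it is joined to N1 by a single bond and carries the formal negative charge. The alkyne `C[C:5]#[C:2]C(F)F` offers C5 and C2, joined by the triple bond C2-C5. C5 bears a methyl group. C2 bears a difluoromethyl group, whose carbon holds two fluorines and one hydrogen. The two ends of the alkyne thus differ, and so do the two ends of the ylide.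

Two bonds form in this step. C6-C2 forms between the methyl-bearing end of the ylide and the alkyne carbon that holds the difluoromethyl group. C3-C5 forms between the methylene end of the ylide and the alkyne carbon that holds the methyl group. Every pair of atoms joined at the reactant end stays joined in the product, so nothing breaks as drawn. C2-C5 is drawn triple in the alkyne and double in the product. The link between C6 and N1 is drawn triple in the ylide and double in the product. C3-N1 is drawn single on both sides of the arrow.

The product `C[C:6]1=[N:1][CH2:3][C:5](C)=[C:2]1C(F)F` is neutral as drawn, with no formal charge on N1 or C3. It holds one five-membered ring. Read around that ring, the atoms run C6, N1, C3, C5, C2 and back to C6. The new bond C6-C2 stands between the two double bonds of the ring. C3 is now a ring methylene group, bonded by single bonds to N1 and C5. C6 and C5 each keep their methyl group, and C2 keeps its difluoromethyl group, so this group stands on the ring carbon next to C6.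

At B3LYP-D3(BJ)/def2-SVP in the gas phase: electronic energies, counted from the complex of the two partners; a bond's progress is the share made of its change in Wiberg bond order between the path's two ends. The barrier comes to 7.2 kcal/mol, the reaction energy to -89.2 kcal/mol. At the saddle point C6-C2 measures 2.41 Å (bond order 0.18) and C3-C5 measures 2.63 Å (bond order 0.17). There the two forming bonds have come 17% of their way on the mean; in its class, 207 steps computed alike, the median is 19% and eight of ten lie between 16% and 20%: this step lies at the lower edge of that span, within a point of its end. Cut in two at their median reaction energy, -86.8 kcal/mol, these steps stand so: the more downhill half has its saddle points at a median of 18%, the other half at 19%: within a point of each other: in this class the two halves do not part; this step is of the more downhill half. Three classes computed alike, in the order of their median reaction energies, each with that median and with the median of how far the bonds have come at its saddle points: this step's own class, 207 steps: -86.8 kcal/mol, 19%; 66 steps of the kind a 1,3-dipolar cycloaddition of a diazo compound to an imine: -14.9 kcal/mol, 37%; 54 steps of the kind a [2+2] cycloreversion of a 4-alkylidene beta-lactone to two ketenes: +24.5 kcal/mol, 57%. In this step's class the bonds have come within 3 points of the class's median in eight of ten or more of the steps: so much to allow for on a next step of the class.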